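`C[O:5][C@@H:8](C)/[N:2]=[C:3](/C)N`

The bond to be made is C3-O5 and the bond to be broken is C8-O5, in this step: `C[O:5][C@@H:8](C)/[N:2]=[C:3](/C)N>>C[O:5][C@@:3](C)(N)/[N:2]=[CH:8]/C`. Its class: steps of two public data sets, computed anew, in which bonds between the same elements form, break and change their order in the same pattern.

Reading the left side as a synthetic chemist, I see an amidine. C3 carries a methyl group and a free amino group, and it is double-bonded to N2. On N2 sits a methoxyethyl group, attached through C8. The four substituents on C8 are a hydrogen, a methyl group, N2 and O5, and the drawing makes C8 a stereocentre. O5 is the oxygen of a methoxy group, so it has two bonds, one to C8 and one to its own methyl carbon. Neither molecule as drawn carries a charge.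

The whole change takes place within one molecule. The methoxy group moves from C8 to C3, and O5 keeps its methyl carbon on the way. N2 stays bonded to both carbons. C3-N2 drops to a single bond, and C8-N2 rises to a double bond. At the saddle point the reacting atoms C3, O5, C8 and N2 form a ring of four atoms. The amino group on C3, the hydrogen on C8 and the methyl groups on C3 and C8 are bystanders in the drawing: none of their bonds changes.

The product is an imine with a new double bond between N2 and C8, and C8 now bears a hydrogen and its methyl group. C3 is the new stereocentre as drawn, and it now bears the methoxy group through O5, beside its methyl group, its amino group and N2.

The geometries come from B3LYP-D3(BJ)/def2-SVP; the barriers, electronic energies in the gas phase, count from the minimum at the reactant end of the path. -4.2 kcal/mol: by so much this step's barrier moves from M06-2X/def2-TZVP, 63.9 kcal/mol, to ωB97M-V/def2-TZVP, 59.7 kcal/mol. That move has a median of -3.7 kcal/mol in its class (72 steps computed alike) and runs from -4.5 kcal/mol to -2.5 kcal/mol in eight of ten: this step lies inside that span. What to allow for on a next step of this class computed alike: 1.2 kcal/mol around the barrier at M06-2X/def2-TZVP with the class's median added, as in eight of ten or more of these steps. For this step the sum is 60.2 kcal/mol and the barrier at ωB97M-V/def2-TZVP 59.7 kcal/mol: 0.5 kcal/mol apart, within the allowance; without the median added the miss is 4.2 kcal/mol; this step is one of the 72 steps counted.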